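`Fc1ccccc1/[N:7]=[CH:1]/[C:4]1=[C:3]([CH3:9])CCC1`

The reactant is built on a five-membered carbon ring with one double bond. That double bond is C3-C4. C3 carries a methyl group, whose carbon is C9 and which holds the hydrogen H9. C4 carries the imine carbon C1, and C1 is double-bonded to N7, which carries a fluorophenyl group.

The step as drawn, with labels: `Fc1ccccc1/[N:7]=[CH:1]/[C:4]1=[C:3]([CH3:9])CCC1>>Fc1ccccc1[NH:7]/[CH:1]=[C:4]1/CCC[C:3]1=[CH2:9]`

As drawn, from left to right, this step is a [1,5] sigmatropic shift of hydrogen from a methyl group, cis to the imine carbon and facing the lone pair of nitrogen, to the nitrogen of a 1-azadiene, giving a dienamine.

Reading the drawing, H9 leaves C9 and ends on N7, so H9-C9 breaks and H9-N7 forms. C9-C3 and C4-C1 rise to double bonds, and C3-C4 and C1-N7 drop to single bonds.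

From the structures one would expect the ring to help, since it should keep the methyl group and the imine arm close. The forecaster reasoned that the shift would find no charge to lean on, and that the nitrogen end and the enforced cis geometry would trim the barrier somewhat. The forecaster thought that H9-C9 would break and H9-N7 would form in the same motion, with neither clearly ahead. It expected the transition state to sit roughly midway along the path, with H9 shared between C9 and N7. The forecaster concluded that the shift would run in a single stage.

Now to the calculation: here the level is B3LYP-D3(BJ)/def2-SVP in the gas phase, energies are told in electronic energy and a barrier is measured from the minimum at the reactant end of the path, save where something else is named. As for how far each bond has moved, the bond orders are of Wiberg's kind, in the IAO basis.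

Watch the two bonds at H9: 4% into the stretch of the path in which the bonds change, the electronic energy at B3LYP-D3(BJ)/def2-SVP in the gas phase stands at 10.4 kcal/mol above the minimum at the reactant end of the path; H9-N7 is 1.90 Å long (bond order 0.06), H9-C9 is 1.10 Å long (0.87).

Where does the transition state lie? 43% of the stretch of the path in which the bonds change lies before the transition state. The blind forecast that the transition state would be central holds: at the transition state the two forming and breaking bonds stand, on average, at 51% of their change in bond order; under 40% counts as early and over 60% as late, so it is central; the per cent of the stretch measures something else, the place on the way.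

How high is that saddle point? The climb comes out as a barrier that comes to 29.4 kcal/mol above the minimum at the reactant end of the path, in electronic energy at ωB97M-V/def2-TZVP//B3LYP-D3(BJ)/def2-SVP in the gas phase. The path's own profile shows a barrier that comes to 25.5 kcal/mol above the minimum at the reactant end of the path, in electronic energy at B3LYP-D3(BJ)/def2-SVP in the gas phase. The blind forecast of 33.0 kcal/mol for the barrier in electronic energy above the minimum at the reactant end of the path at B3LYP-D3(BJ)/def2-SVP in the gas phase came out 7.5 kcal/mol too high.

Where on the stretch does each bond at H9 reach the middle of its change? H9-N7 reaches half of its change at 44% of the stretch of the path in which the bonds change, and H9-C9 reaches half of its change at 42% of that stretch. The blind forecast that the two bonds would change together along the path is left without a verdict here. On the shape of the profile: the forecast that the path would run in one stage holds: the path has a single stage.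

Back at H9-N7 and H9-C9: 94% into the stretch of the path in which the bonds change, the electronic energy at B3LYP-D3(BJ)/def2-SVP in the gas phase stands at 8.4 kcal/mol above the minimum at the reactant end of the path; H9-N7 is 1.02 Å long (bond order 0.81), H9-C9 is 1.91 Å long (0.06).

The path goes on beyond the point at 94% of that stretch: the energy there is still 7.3 kcal/mol above the minimum at the product end of the path. The calculation gives a reaction energy of 1.1 kcal/mol between the minima at the two ends of the path, in electronic energy at B3LYP-D3(BJ)/def2-SVP in the gas phase.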